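What can I read off this rearrangement from its structures, how far apart do its two barriers stand, and what margin do I keep for a further step like it?

Good question, and we begin with the drawing, looking at the groups on and next to the reacting atoms: `[H]/N=[CH:1]/[CH2:9]/[N:3]=[N:4]/C>>[H]/N=[CH:1]/[N:4](C)[N:3]=[CH2:9]`. Sorted by what happens to the bonds, this step stands with steps that start from one molecule, from a public data set, recomputed at one level, in which likewise a carbon-nitrogen bond forms, a carbon-carbon bond breaks, a carbon-nitrogen single bond becomes a double bond and a nitrogen-nitrogen double bond becomes a single bond. The class takes in which changing bonds share an atom and leaves out all else in a structure; in size the members go up to 10 non-hydrogen atoms.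

The reactant is an open chain of six non-hydrogen atoms. At one end stands a carbon-nitrogen double bond: C1 is its carbon, with one hydrogen, and its nitrogen carries a hydrogen of its own. C1 is joined to C9, a methylene carbon with two hydrogens. C9 also holds N3, and N3 is doubly bonded to N4, which carries the methyl group at the other end of the chain. N3 has no substituent beyond C9 and N4.

Four bonds change, all among these four reacting atoms. C1-N4 forms, and C9-C1 breaks. C9-N3 rises to a double bond, and N3-N4 drops to a single bond. At the saddle point C1, C9, N3 and N4 form a ring of four atoms. What is new in the product is the link between C1 and N4: N4 now bears three non-hydrogen neighbours, namely C1, N3 and the methyl group, and C9 is now a methylene end on N3.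

B3LYP-D3(BJ)/def2-SVP for energies, geometries and harmonic frequencies alike, an ideal gas at 298.15 K and 1 atm; in this class one molecule passes through the saddle point, and barriers count from the minimum at the reactant end of the path. A Gibbs free energy of activation adds to the electronic barrier the changes in zero-point energy, thermal enthalpy and, times minus the temperature, entropy. This step's barrier: 53.8 kcal/mol in electronic energy, 53.2 kcal/mol in free energy; the correction is -0.6 kcal/mol. The class is counted over 31 steps: their median correction is -1.6 kcal/mol, and four in five of them fall between -2.7 kcal/mol and -0.6 kcal/mol; the step told here lies at the upper end of that range. For a further step of the class: its electronic barrier less 1.6 kcal/mol, margin 1.1 kcal/mol: enough in at least four of five counted steps. Here: 53.8 kcal/mol less 1.6 kcal/mol leaves 52.2 kcal/mol, against 53.2 kcal/mol computed: 1.0 kcal/mol apart, inside the margin.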